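`CC(=O)O[C:5]1=[C:8](Cl)[C:1](=[O:10])[C:2](=[O:7])[O:6]1>>CC(=O)O[C:5]([C:8](Cl)=[C:1]=[O:10])=[O:6].[C-:2]#[O+:7]`

`CC(C)[C:5]1=[C:8](Cl)[C:1](=[O:10])[C:2](=[O:7])[O:6]1>>CC(C)[C:5]([C:8](Cl)=[C:1]=[O:10])=[O:6].[C-:2]#[O+:7]`

Taken from left to right as drawn, the one reaction is a loss of carbon monoxide from a furan-2,3-dione to an alpha-oxoketene and so is the other.

The one change between the two structures is the group on C5: an acetoxy group in the acetoxy member, bound through its ester oxygen, and an isopropyl group in the isopropyl member, bound through its central carbon. On the left-hand side of each reaction stands a single molecule, a five-membered ring. On the right-hand side stand two molecules, an open chain and carbon monoxide. The bond changes are the same in both members. Two bonds are gone, O6-C2 and C2-C1, so the ring is open and C2 with O7 stands apart as the carbon monoxide. The right-hand side has no bond between atoms that are unbonded on the left. O6-C5 rises to a double bond, and C8-C5 drops to a single bond. C1-C8 rises to a double bond. C2-O7 rises to a triple bond. On the left-hand side the group sits on C5, next to O6, which is an end of the lost O6-C2 bond. On the right-hand side it sits on the same C5, a chain atom between O6 and C8.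

The four reaction energies are electronic energies, computed for the gas phase; one definition serves both members: right-hand side less left-hand side, taken between the separate, relaxed molecules of the two sides; which member has the lower, that is the more negative, reaction energy is said only for differences above 1.0 kcal/mol; at neither level is a structure relaxed again: reactants and products stand as optimised at B3LYP-D3(BJ)/def2-SVP.

The acetoxy member's reaction energy at M06-2X/def2-TZVP amounts to 9.4 kcal/mol, the isopropyl member's to 19.4 kcal/mol: the acetoxy member is lower in reaction energy by 10.0 kcal/mol.

The acetoxy member has a reaction energy of 8.8 kcal/mol at ωB97M-V/def2-TZVP, the isopropyl member one of 19.0 kcal/mol; the acetoxy member's reaction energy is the lower of the two, by 10.2 kcal/mol.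

The difference, the isopropyl member's reaction energy less the acetoxy member's, is what a formal exchange would cost or give: the isopropyl member's reaction forwards together with the acetoxy member's backwards.

The step from M06-2X/def2-TZVP to ωB97M-V/def2-TZVP changes the reaction energy of the acetoxy member by -0.6 kcal/mol and that of the isopropyl member by -0.4 kcal/mol; that takes the difference from +10.0 kcal/mol to +10.2 kcal/mol: a change of 0.2 kcal/mol.

In this class, where 345 pairs of 238 reactions are counted, by size, reaction energies shift by 0.6 kcal/mol in the median and differences change by 0.2 kcal/mol; eight in ten differences change by no more than 0.7 kcal/mol; 197 pairs can be ranked at M06-2X/def2-TZVP, and at ωB97M-V/def2-TZVP the ranking is unchanged in 184, reversed in none and lost, as too close, in 13; this pair is part of that count.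

If a further pair from the class is to be judged, the difference at M06-2X/def2-TZVP is kept as the estimate at ωB97M-V/def2-TZVP, with 0.7 kcal/mol either way covering eight cases out of ten; the lower member stays the lower in 184 of 197 pairs that can be ranked; for a single reaction energy the median shift is 0.6 kcal/mol, two times the difference's 0.2 kcal/mol or more; whether either level is right in itself, these counts do not say.

In this pair the difference changes by 0.2 kcal/mol, within the rule's 0.7 kcal/mol; and the acetoxy member keeps the lower reaction energy from M06-2X/def2-TZVP to ωB97M-V/def2-TZVP.

How often such an estimate holds was counted on some computed cases of the class; for further cases it may hold less often.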